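Notes on this one, starting at the reactant end of the path, where every bond is still as drawn on the left. The whole step: `[CH2:1]=[O+:7][O-:4].Fc1ccccc1C[OH:3]>>Fc1ccccc1C[O:3][CH2:1][O:7][OH:4]`. The step drawn here, read from left to right, is a gas-phase addition of the O-H bond of a single water or alcohol molecule across a carbonyl oxide.

Two molecules sit on the left. The carbonyl oxide is `[CH2:1]=[O+:7][O-:4]`, a chain of three heavy atoms: C1, O7, O4. C1 is a methylene end, with two hydrogens and no other group on it, and it is drawn double-bonded to O7. O7 carries the formal positive charge, and O4, at the other end of the chain, carries the formal negative charge. O4 has nothing on it apart from O7.

The alcohol is `[OH:3]Cc1ccccc1F`. O3 bears H3 and a methylene group, and that methylene group stands on a benzene ring of six carbons. The ring carbon next to the one holding the methylene group bears a fluorine, which puts the fluorine ortho to the side chain. The fluorine is therefore not on a reacting atom: between O3 and the ring stands the methylene carbon, and O3 itself has only H3 and that carbon as its substituents.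

Now the bonds, read off the two sides of the arrow. Two bonds form and one breaks, all in the same step. C1-O3 forms, which joins the alcohol oxygen to the methylene end of the oxide. O3-H3 breaks, and O4-H3 forms, which carries H3 from the alcohol oxygen over to the terminal oxygen of the oxide. C1-O7 drops to a single bond. O7 and O4 stay joined, and the formal charges are gone on the right, where O7 is a neutral oxygen sitting between C1 and O4.

The product is `[OH:4][O:7][CH2:1][O:3]Cc1ccccc1F`. Reading along it from the ring: the methylene group, O3, C1, O7, O4, H3, which makes the end of the chain a hydroperoxide. C1 still has its two hydrogens and now stands between O3 and O7. The ring, the fluorine and the methylene group on the ring appear on the right exactly as on the left.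

Energies are electronic, at B3LYP-D3(BJ)/def2-SVP in the gas phase, counted from the complex of the two partners; how far a bond has come means the share made of its change in Wiberg bond order between the path's two ends. This step's barrier is 8.9 kcal/mol and its reaction energy -38.7 kcal/mol. The saddle point has C1-O3 at 2.02 Å (bond order 0.33), O4-H3 at 1.49 Å (bond order 0.26) and O3-H3 at 1.06 Å (bond order 0.62). On the mean the three forming and breaking bonds have come 23% of their way at the saddle point; the 79 steps of its class computed alike show a median of 27%, eight of ten between 20% and 32%: this step lies inside that span. Of these steps the half with a reaction energy of -31.0 kcal/mol or under has its saddle points at a median of 23%, the other half at 29%: in this class the bonds have come less far at the saddle points of the more downhill steps; this step is of the more downhill half. Three classes, computed alike and ordered by their median reaction energies, each with that median and, behind it, the median of how far the bonds have come at its saddle points: an addition of a singlet carbene to an alkene (cyclopropanation), 40 steps: -47.4 kcal/mol, 34%; this step's class, 79 steps: -31.0 kcal/mol, 27%; a loss of dihydrogen from a cyclohexa-1,4-diene to an arene, 113 steps: -2.4 kcal/mol, 48%. Within 7 points of the median of this step's class: there lie eight of ten or more of its steps, and so much a next step of the class has to allow for; less far the more downhill that next step is.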